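`C[CH2:1][OH:9].COC(=O)OC[C:4](C)=[O:8]>>C[CH:1]=[O:9].COC(=O)OC[C@H:4](C)[OH:8]`

`C[CH2:1][OH:9].C[C:4](Cc1ccco1)=[O:8]>>C[CH:1]=[O:9].C[C@@H:4](Cc1ccco1)[OH:8]`

One class holds both reactions shown: taken from left to right as drawn, either one is an uncatalysed transfer of two hydrogens from an alcohol to a carbonyl group.

One group is exchanged between the two structures: a methoxycarbonyloxy group in the methoxycarbonyloxy member, a 2-furyl group in the 2-furyl member. On the left-hand side of each reaction stand ethanol and a ketone, whose carbonyl carbon C4 carries a methyl group and a methylene group. On the right-hand side stand acetaldehyde, from the ethanol, and a secondary alcohol, from the ketone. The bond changes are the same in both reactions. The right-hand side has H1-C4 and H9-O8, which the left-hand side lacks, and H1-C1 and O9-H9 are gone. C1-O9 rises to a double bond, and C4-O8 drops to a single bond. The exchanged group belongs to the ketone and to the alcohol made from it, and it hangs on the methylene carbon bonded to C4. The methoxycarbonyloxy group is attached there through an oxygen atom, the 2-furyl group through the ring carbon next to the ring oxygen. On both sides of both reactions, that one methylene carbon stands between the group and C4.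

Neither kind of energy has structures of its own: structures and harmonic frequencies are those of B3LYP-D3(BJ)/def2-SVP; the reaction energies compared come from the single level B3LYP-D3(BJ)/def2-SVP, for the gas phase; a reaction energy is, for both members, the difference between the separate, relaxed molecules of the two sides, left-hand side subtracted from right-hand side; reaction energies are ranked with their signs, the more negative being the lower, and not ranked at 1.0 kcal/mol or less apart; in the free energies the temperature is 298.15 K and each molecule is an ideal gas at 1 atm.

In electronic energy the methoxycarbonyloxy member shows a reaction energy of -1.1 kcal/mol, the 2-furyl member one of 0.7 kcal/mol; the methoxycarbonyloxy member's reaction energy is the lower of the two, by 1.8 kcal/mol.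

The methoxycarbonyloxy member has a reaction energy of -0.1 kcal/mol in free energy, the 2-furyl member one of 1.3 kcal/mol; the difference comes to 1.4 kcal/mol, and the lower value belongs to the methoxycarbonyloxy member.

The difference, the 2-furyl member's reaction energy less the methoxycarbonyloxy member's, is what a formal exchange would cost or give: the 2-furyl member's reaction forwards together with the methoxycarbonyloxy member's backwards.

The shifts from electronic energy to free energy are +1.0 kcal/mol (the methoxycarbonyloxy member) and +0.6 kcal/mol (the 2-furyl member); that takes the difference from +1.8 kcal/mol to +1.4 kcal/mol: a change of 0.4 kcal/mol.

From 215 reactions of this class 242 pairs were formed and counted: by size, reaction energies shift by 0.9 kcal/mol in the median and differences change by 0.4 kcal/mol; eight in ten differences change by no more than 0.9 kcal/mol; for the 153 pairs that can be ranked in electronic energy, the ranking in free energy is the same in 142, reversed in none and too close to call in 11; that count includes this pair.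

For one more pair from the class, the difference in electronic energy serves as the estimate in free energy, to within 0.9 kcal/mol eight times out of ten; the lower member stays the lower in 142 of 153 pairs that can be ranked; single reaction energies are shifted at least twice as much, 0.9 kcal/mol against 0.4 kcal/mol in the median; what is measured is the change of the kind of energy, not the error of the harmonic treatment.

Carried over unchanged, this pair's difference would be off by 0.4 kcal/mol, within the 0.9 kcal/mol allowed; in electronic energy as in free energy, the lower reaction energy belongs to the methoxycarbonyloxy member.

How often such an estimate holds was counted on some computed cases of the class; for further cases it may hold less often.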